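`C[C@:2]1(c2ccc(C#N)cc2)[CH:7]=[CH:6][O:1]1`

C2 carries a methyl group and a para-cyanophenyl group, and its neighbours in the ring are O1 and C7: `C[C@:2]1(c2ccc(C#N)cc2)[CH:7]=[CH:6][O:1]1>>C/[C:2](c1ccc(C#N)cc1)=[CH:7]/[CH:6]=[O:1]`. As drawn, from left to right, this step is a four-electron ring opening of a 2H-oxete.

The reactant is a four-membered ring of O1, C2, C7 and C6, with one hydrogen each on C6 and C7 and a double bond between those two carbons. The benzene ring of the para-cyanophenyl group is joined directly to C2, and the cyano group stands opposite that point of attachment. C2 is a stereocentre, drawn with a set configuration. The product is an open chain, an unsaturated aldehyde. O1-C2 breaks. C6-C7 drops to a single bond. O1-C6 rises to a double bond, and C6, with its hydrogen, is now the aldehyde carbon. C7-C2 rises to a double bond, so C2 is now an alkene carbon and the stereocentre is gone. The drawing fixes the geometry of this alkene, with the methyl group trans to C6.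

Every barrier is taken from the reactant at its lowest located minimum; the geometries are those optimised in the gas phase, and a solvent model enters by single-point energies on them; barriers are told in electronic energy, at B3LYP-D3(BJ)/def2-SVP. For this step the calculation gives a barrier of 22.2 kcal/mol in the gas phase and of 20.3 kcal/mol in a conductor-like polarizable continuum model of acetonitrile; the shift with the change of medium is -1.9 kcal/mol. Across the 318 steps counted in this class, the median of the shifts is -1.7 kcal/mol, and -2.4 kcal/mol to -0.8 kcal/mol is the span of eight in ten; this step is one of the counted; it lies within that span. Turning to a further step of this class, take 1.7 kcal/mol off its barrier in the gas phase to estimate the one in the conductor-like model of acetonitrile, plus or minus 0.9 kcal/mol (so far does the span reach from its median); such a margin leaves the continuum model's own error aside; with 0.9 kcal/mol of margin on 1.7 kcal/mol, eight cases of ten share the sign of the shift, while its size runs from -2.4 kcal/mol to -0.8 kcal/mol. With this step's own numbers the rule reads 22.2 kcal/mol less 1.7 kcal/mol, or 20.5 kcal/mol, beside 20.3 kcal/mol computed in the conductor-like model of acetonitrile, a distance of 0.2 kcal/mol, inside the margin; had nothing been taken off, 1.9 kcal/mol would lie between the two.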